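Question: for the step `c1c([c:1](c(C(=O)NC[C@@H]2CCCN2CC)c(OC)c1F)[O-:3])CC.[CH3:8][Br:6]>>N(C(c1[c:1]([O:3][CH3:8])c(CC)cc(F)c1OC)=O)C[C@H]1N(CCC1)CC.[Br-:6]`, what does "the barrier" mean, and which numbers can be quoted for it?

O3-C8 forms and C8-Br6 breaks. In the substrate O3 carries the negative charge and is bonded to the ring carbon C1; C8 is the methyl carbon of the bromomethane. In the products O3 bears that methyl group and bromide stands apart. In kind, the step is a displacement of halide from an alkyl halide by an aryloxide.

How high does the saddle point stand? Does that height stay the same from one kind of energy to the next? From which zero is it counted?

For all the figures below, barriers start from the separate molecules, as gas-phase electronic energy, unless noted. Behind both geometries and energies stands OrbMol v2 (a neural network potential).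

The bare electronic energy comes first, and the saddle point carries a 3.8 kcal/mol barrier, in electronic energy, above the separated molecules. Free energy is the next kind on hand. The treatment of low modes after Grimme places each vibration's entropy between that of a harmonic oscillator and that of a free rotor, closer to the rotor the softer the vibration, and keeps zero-point energy and enthalpy harmonic. In the calculation, free energy (298 K and 1 atm, low modes treated after Grimme) in place of electronic energy raises the barrier counted from the isolated molecules by 12.7 kcal/mol. The free-energy figure for the saddle point is a 16.5 kcal/mol barrier, in free energy, above the separated molecules. The path was traced from a single initial conformer.

The zero is the remaining question. Two partners offer two: the separated molecules and the minimum that they form together. On that score, the electronic barrier is 12.6 kcal/mol higher from the complex of both partners than from the separate molecules. The saddle point then presents a 16.4 kcal/mol barrier, in electronic energy, above the two partners' complex. It also presents a 17.2 kcal/mol barrier, in free energy, above the two partners' complex. The potential imitates ωB97M-V/def2-TZVPD.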